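Study notes, azetine opening. Start at the reactant end of the path, with the left-hand structure exactly as drawn. The whole step is `C[C@@H:2]1[CH2:8][C:3](c2c(F)c(F)c(F)c(F)c2F)=[N:9]1>>C/[CH:2]=[N:9]/[C:3](c1c(F)c(F)c(F)c(F)c1F)=[CH2:8]`.

The reactant is a four-membered ring with two substituents, a methyl group and a pentafluorophenyl group. Going round it: C2 holds the methyl group and one hydrogen, C8 is the ring methylene, C3 holds the pentafluorophenyl group, and N9 links C3 back to C2. The double bond of the ring is the one between C3 and N9. C2 is a stereocentre on the left-hand side and loses that status on the right-hand side. As drawn, from left to right, this step is a four-electron ring opening of a 1-azetine.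

Now read across the arrow. C8-C2 breaks, so the ring opens. C8-C3 rises to a double bond, N9-C2 rises to a double bond, and C3-N9 drops to a single bond. The right-hand structure, `[CH2:8]=[C:3](/[N:9]=[CH:2]/C)c1c(F)c(F)c(F)c(F)c1F`, is an open chain: C2, still with its methyl group, is doubly bound to N9, N9 is singly bound to C3, and C3 holds the pentafluorophenyl group and the terminal methylene C8. The fluorinated ring stays on C3 on both sides of the arrow, with all five fluorines in place.

Conventions for the numbers in these notes: unless something else is named, an energy here is an electronic energy at B3LYP-D3(BJ)/def2-SVP in the gas phase, and a barrier is counted from the minimum at the reactant end of the path. Also, bond orders are Wiberg bond orders in the IAO basis.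

In how many stages does this path run? The path runs in one stage. And where does the transition state lie? The transition state lies at 39% of the stretch of the path in which the bonds change. Judged by how far the bond changes have come, the transition state is central.

The bond to look at here is C8-C2: 39% into the stretch of the path in which the bonds change, the electronic energy at B3LYP-D3(BJ)/def2-SVP in the gas phase stands at 32.6 kcal/mol above the minimum at the reactant end of the path; C8-C2 is 2.11 Å long (bond order 0.57).

How high is the barrier for this ring opening? Computed, the climb comes out as a 32.6 kcal/mol barrier in electronic energy above the minimum at the reactant end of the path at B3LYP-D3(BJ)/def2-SVP in the gas phase. The same saddle point carries a 35.0 kcal/mol barrier in electronic energy above the minimum at the reactant end of the path at ωB97M-V/def2-TZVP//B3LYP-D3(BJ)/def2-SVP in the gas phase.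

Where on the path does the breaking bond reach its midpoint? C8-C2 is half changed at 42% of the stretch of the path in which the bonds change.

Then look at C8-C2 once more: 100% into the stretch of the path in which the bonds change, the electronic energy at B3LYP-D3(BJ)/def2-SVP in the gas phase stands at 12.3 kcal/mol above the minimum at the reactant end of the path; C8-C2 is 2.59 Å long (bond order 0.11).

At 100% of that stretch the path is not yet at its end: the energy there lies 17.3 kcal/mol above the minimum at the product end of the path. The calculation finds a reaction energy in electronic energy between the minima at the two ends of the path at B3LYP-D3(BJ)/def2-SVP in the gas phase that comes to -5.0 kcal/mol.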